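Student: In `O=[C:7]1[CH2:9][CH2:1][N:2]1c1ccncc1>>O=[C:7]=[N:2]c1ccncc1.[CH2:9]=[CH2:1]`, which bonds have to be made and broken, and between which labelled atoms?

Tutor: C9-C7 and C1-N2 break. C9-C1 rises to a double bond, and N2-C7 rises to a double bond. As drawn, from left to right, this step is a [2+2] cycloreversion of a beta-lactam to an alkene and an isocyanate.

The reactant, `O=[C:7]1[CH2:9][CH2:1][N:2]1c1ccncc1`, contains a four-membered ring. Its ring members are N2, the carbonyl carbon C7, and the two methylene carbons C9 and C1. C7 carries a double bond to oxygen and no hydrogen. N2 has three single bonds: one to C7, one to C1 and one to a pyridine ring, which it joins at the carbon opposite the ring nitrogen. The pyridine ring carries no other substituent. C9 and C1 each bear two hydrogens and no other group.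

The product side holds two separate molecules. One is `O=[C:7]=[N:2]c1ccncc1`, the isocyanate, in which C7 has two neighbours, the oxygen and N2, with a double bond to each. N2 there has two neighbours as well, C7 and the pyridine carbon. The other molecule is `[CH2:9]=[CH2:1]`, ethene, whose two carbons are C9 and C1, each a methylene end.

Both levels are run on one set of geometries, from B3LYP-D3(BJ)/def2-SVP; all energies are electronic energies in the gas phase; a reaction energy is the difference between the separate, relaxed molecules of the two sides. This step's reaction energy reads 17.0 kcal/mol at B3LYP/def2-SVP and 21.9 kcal/mol at B3LYP-D3(BJ)/def2-SVP: a shift of +4.9 kcal/mol. Over 46 counted steps of this class, the median shift is +5.2 kcal/mol and eight of ten fall between +4.4 kcal/mol and +6.2 kcal/mol; this step is among those counted and lies inside that span. As to a further step of the class, add 5.2 kcal/mol to its reaction energy at B3LYP/def2-SVP to estimate the one at B3LYP-D3(BJ)/def2-SVP, with a margin of 1.0 kcal/mol, as far as that span reaches from the median; what the margin covers is the shift's spread among the counted steps, not the error of either level. Applied to this step, the rule turns 17.0 kcal/mol into 22.2 kcal/mol (plus 5.2 kcal/mol), where B3LYP-D3(BJ)/def2-SVP gives 21.9 kcal/mol, 0.3 kcal/mol away, inside the margin.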